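`C=[C:1](C#N)[C:4](=[C:6](O)O)[NH2:8]`

Bonds to sort out: C6-C1 to make and C4-C1 to break, in `C=[C:1](C#N)[C:4](=[C:6](O)O)[NH2:8]>>C=[C:1](C#N)[C:6](O)(O)[C-:4]=[NH2+:8]`. A class here gathers steps in which the same bonds change; in this step a carbon-carbon bond forms, a carbon-carbon bond breaks, a carbon-nitrogen single bond becomes a double bond and a carbon-carbon double bond becomes a single bond; its fellow members are steps that start from one molecule, from a public data set, recomputed here. In the steps of one class the same bonds change and the same ones share an atom; the members have at most 10 non-hydrogen atoms. The reactant is an open chain, neutral as drawn, with two carbon-carbon double bonds. C1 carries a methylene end through a double bond, and the cyano group and C4 through single bonds. C4 is bonded to C1, to the amino nitrogen N8 and, through a double bond, to C6. C6 carries two hydroxyl groups, and N8 carries two hydrogens. In this one step, C4-C1 breaks and C6-C1 forms, leaving the C1 unit attached to the neighbouring carbon of the old double bond. C6-C4 drops to a single bond, and C4-N8 rises to a double bond. At the saddle point, three of the four labelled atoms form a ring, and the fourth lies outside it. The product has C6 as a carbon with four single bonds, to C1, C4 and both hydroxyl oxygens. C4 now bears just C6 and N8 and has a formal negative charge, while N8 keeps its two hydrogens and has a formal positive charge. The two barriers told here count from the minimum at the reactant end of the path; in this class one molecule passes through the saddle point; all at B3LYP-D3(BJ)/def2-SVP in the gas phase, the geometries and harmonic frequencies too. The zero-point energy is the vibrational energy left at absolute zero; the saddle point's share less the starting point's is added to the electronic barrier. In electronic energy the barrier is 72.2 kcal/mol, with zero-point energy 69.0 kcal/mol: this step's correction comes to -3.2 kcal/mol. The class is counted over 110 steps: their median correction is -2.0 kcal/mol, and four in five of them fall between -2.6 kcal/mol and -1.6 kcal/mol; the step told here lies under that range. The rule to carry over: electronic barrier less 2.0 kcal/mol gives the barrier with zero-point energy, within 0.6 kcal/mol for at least four in five counted steps. Checked on this step itself: 70.2 kcal/mol from the rule, 69.0 kcal/mol from the calculation, a distance of 1.2 kcal/mol, outside the margin.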